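`O=[c:7]1[o:8][n:3][cH:1][nH:4]1`

Look at the five atoms C1, N3, O8, C7 and N4, the atoms among which every bond of this step changes. In the reactant `O=[c:7]1[o:8][n:3][cH:1][nH:4]1` you can walk round them: C1 is bonded to N3, N3 to O8, O8 to C7, C7 to N4, and N4 back to C1. C7 also carries an oxygen atom outside this set, C1 carries a hydrogen, and so does N4.

What has to happen to reach the products? N4-C1 breaks and C7-O8 breaks. That cuts the molecule into two fragments. One is `[N+:3]([O-:8])#[CH:1]`, which keeps C1, N3 and O8 in a row. The other is `O=[C:7]=[NH:4]`, which keeps N4, C7 and the outer oxygen. At the saddle point the reacting atoms form a ring of five.

Now you need an energy, and an energy needs a convention. Here it is: barriers are counted from the minimum at the reactant end of the path; unless something else is named they are given in electronic energy, in the gas phase, at B3LYP-D3(BJ)/def2-SVP. The saddle point and the minima on both sides of it were optimised at B3LYP-D3(BJ)/def2-SVP, and the other levels are single points on those structures.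

So what do you want to ask? How high is the barrier at the level of the geometries? What does the same level give once its dispersion term is left out? And what comes from ωB97M-V/def2-TZVP?

Take the barriers in that order. The calculation gives the following: with the saddle point and the minima on both sides kept as optimised at B3LYP-D3(BJ)/def2-SVP, the barrier in electronic energy above the minimum at the reactant end of the path in the gas phase comes to 70.6 kcal/mol at B3LYP-D3(BJ)/def2-SVP, 70.7 kcal/mol at B3LYP/def2-SVP and 78.1 kcal/mol at ωB97M-V/def2-TZVP.

Next, the reaction energies, level by level. At the level of the geometries the calculation gives a 46.0 kcal/mol reaction energy in electronic energy between the minima at the two ends of the path at B3LYP-D3(BJ)/def2-SVP in the gas phase. With the dispersion term left out it gives a 44.6 kcal/mol reaction energy in electronic energy between the minima at the two ends of the path at B3LYP/def2-SVP//B3LYP-D3(BJ)/def2-SVP in the gas phase. The third level gives a 50.8 kcal/mol reaction energy in electronic energy between the minima at the two ends of the path at ωB97M-V/def2-TZVP//B3LYP-D3(BJ)/def2-SVP in the gas phase.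

Now the shifts of the barrier. What does the dispersion term do? The calculation finds that at B3LYP-D3(BJ)/def2-SVP, in electronic energy, the D3(BJ) dispersion term moves the barrier, counted from the minimum at the reactant end of the path, by 0.1 kcal/mol, which counts as about the same. And the change of level? Here, set against B3LYP-D3(BJ)/def2-SVP, ωB97M-V/def2-TZVP//B3LYP-D3(BJ)/def2-SVP raises the barrier, counted from the minimum at the reactant end of the path, by 7.5 kcal/mol, both in electronic energy in the gas phase.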